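What stands at the reacting atoms of the amide `C#[C:3][CH:6](C)[NH:1][C:5](C)=O`? N1 carries one hydrogen and the acetyl group, whose carbonyl carbon is C5, with a methyl group and the carbonyl oxygen on it. C6, the neighbour of N1, carries one hydrogen, a methyl group and the ethynyl group. C3 is the atom of that ethynyl group bonded to C6, the inner carbon of a terminal triple bond.

What does the drawing of the step show? It is `C#[C:3][CH:6](C)[NH:1][C:5](C)=O>>[H]/[N:1]=[CH:6]\C.C#[C:3][C:5](C)=O`, with one molecule on the left of the arrow and two on the right.

A class here gathers steps in which the same bonds change; in this step a carbon-carbon bond forms, a carbon-carbon bond breaks, a carbon-nitrogen bond breaks and a carbon-nitrogen single bond becomes a double bond; its fellow members are steps that start from one molecule, from two public data sets, recomputed here.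

Of a structure only the changing bonds, and which of them have an atom in common, decide on membership; 10 non-hydrogen atoms is the largest member's size.

Which bonds part the reactant into two molecules? C3-C6 breaks, and C5-N1 breaks.

What is new in the two products? C3-C5 forms, and in the ketone `C#[C:3][C:5](C)=O` C5 now bears the ethynyl group, a methyl group and the carbonyl oxygen. C6-N1 rises to a double bond in the imine `[H]/[N:1]=[CH:6]\C`, where C6 bears one hydrogen and a methyl group, and N1 bears one hydrogen.

What shape do the reacting atoms take at the saddle point? C3, C5, N1 and C6 form a ring of four atoms there.

Both barriers count from the minimum at the reactant end of the path, at B3LYP-D3(BJ)/def2-SVP in the gas phase, with geometries and harmonic frequencies of that level; in this class one molecule passes through the saddle point.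

No vibration is ever at rest; what all of them keep at absolute zero is the zero-point energy, and its change enters the barrier.

For this step the calculation gives 82.0 kcal/mol in electronic energy and 78.9 kcal/mol with zero-point energy: its correction is -3.1 kcal/mol.

Counted over 151 of the class's steps, the correction has a median of -3.2 kcal/mol; the middle four fifths reach from -4.2 kcal/mol to -2.4 kcal/mol; the step told here lies inside that range.

The rule to carry over: electronic barrier less 3.2 kcal/mol gives the barrier with zero-point energy, within 1.0 kcal/mol for at least four in five counted steps.

Here: 82.0 kcal/mol less 3.2 kcal/mol leaves 78.8 kcal/mol, against 78.9 kcal/mol computed: 0.1 kcal/mol apart, inside the margin.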